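`N#[C:3][N:1](O)[CH:9]=[O:2]`

Let us look at what is drawn on the board. N1 carries three groups: a hydroxyl group, the cyano group through C3, and the formyl group through C9, whose oxygen is O2. We write the step out as `N#[C:3][N:1](O)[CH:9]=[O:2]>>N#[C:3][O:2]/[CH:9]=[N:1]/O`. Reading across, the cyano group moves from N1 to O2, so C3-O2 forms and N1-C3 breaks. Meanwhile N1-C9 rises to a double bond and C9-O2 drops to a single bond. At the transition state N1, C9, O2 and C3 form a ring of four atoms.

What would we say from the structures alone? The forecaster reasoned that a shift across four atoms would be costly. It reasoned that the geometry of the lone pairs would be poor for the crossing, and it reasoned that the reactant would lose its conjugation at the transition state. The forecaster assumed that the departing bond would be the weaker one. It expected the cyano fragment to carry partial negative charge comfortably, and it expected N1-C3 to lengthen ahead of the forming C3-O2. The forecaster pictured the cyano carbon hovering between the two heteroatoms, with the transition state roughly midway between reactant and product. The forecaster expected one continuous descent from there, with no plateau on the way.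

Now we walk the path as the calculation draws it. Unless something else is named, an energy here is an electronic energy at B3LYP-D3(BJ)/def2-SVP in the gas phase, and a barrier is counted from the minimum at the reactant end of the path. By bond order is meant the Wiberg bond order in the IAO basis, by charge the IAO charge. Let us keep our eyes on C3-O2 and N1-C3: at 2% of the stretch of the path in which the bonds change the electronic energy at B3LYP-D3(BJ)/def2-SVP in the gas phase is 21.9 kcal/mol above the minimum at the reactant end of the path, with C3-O2 at 2.13 Å (bond order 0.07), N1-C3 at 1.38 Å (1.07).

Where does the transition state lie? The transition state lies at 51% of the stretch of the path in which the bonds change. The blind forecast that the transition state would be central holds: judged by how far the bond changes have come, the transition state is central.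

The calculation gives this crest a 56.5 kcal/mol barrier in electronic energy above the minimum at the reactant end of the path at B3LYP-D3(BJ)/def2-SVP in the gas phase. Right beside it stands a 54.7 kcal/mol barrier in electronic energy above the minimum at the reactant end of the path at ωB97M-V/def2-TZVP//B3LYP-D3(BJ)/def2-SVP in the gas phase. On the height of the crest, the blind forecast of 38.0 kcal/mol for the barrier in electronic energy above the minimum at the reactant end of the path at B3LYP-D3(BJ)/def2-SVP in the gas phase was 18.5 kcal/mol too low.

Do the two bonds change together or one after the other? C3-O2 reaches half of its change at 45% of the stretch of the path in which the bonds change, and N1-C3 reaches half of its change at 54% of that stretch. Concerning the sequence, the blind forecast that N1-C3 would change before C3-O2 along the path has the numbers leaning against it: they put C3-O2 ahead, though not by enough on every measure for a firm call. The forecast that the path would run in one stage holds: along the path the bonds change in one stage.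

Back to C3-O2 and N1-C3 on the far side of the crest: at 96% of the stretch of the path in which the bonds change the electronic energy at B3LYP-D3(BJ)/def2-SVP in the gas phase is 36.7 kcal/mol above the minimum at the reactant end of the path, with C3-O2 at 1.33 Å (bond order 1.07), N1-C3 at 2.10 Å (0.10). The point at 96% of that stretch is not the path's end: its energy stands 21.2 kcal/mol above the minimum at the product end of the path. The calculation finds a reaction energy in electronic energy between the minima at the two ends of the path at B3LYP-D3(BJ)/def2-SVP in the gas phase that comes to 15.5 kcal/mol.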